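Start with what stands on the reacting carbons. The diene `[CH2:5]=[CH:8][C:6](=[CH2:7])Cl` has four carbons in a row, C5, C8, C6 and C7, and the chlorine stands on C6, an inner carbon bonded to the methylene end C7. The other inner carbon, C8, carries one hydrogen, and its neighbour C5 is a plain methylene end. The dienophile `[CH2:3]=[C:4]1CCOC1=O` is a five-membered lactone with an exocyclic double bond, C3-C4. C4 is a ring carbon bonded directly to the ester carbonyl and to a ring methylene, while C3 is a bare methylene end.

Two new bonds form between the ends of the diene and C3 and C4, and there are two ways to line the partners up. In the meta pairing C5-C3 and C7-C4 form, and C4 ends up bonded to C7, the neighbour of the chlorine carbon. In the para pairing C5-C4 and C7-C3 form. Either way C5-C8, C6-C7 and C3-C4 drop to a single bond, C8-C6 rises to a double bond, and the reacting atoms form a ring of six atoms at the transition state. Each pairing comes in an endo and an exo form: four paths from one pair of molecules. The endo meta path ends at `O=C1OCC[C@@]12CCC=C(Cl)C2` and the exo meta path at `O=C1OCC[C@]12CCC=C(Cl)C2`, while the endo para and exo para paths both end at `O=C1OCC[C@@]12CC=C(Cl)CC2`. The meta products are drawn as mirror images, but the hand is arbitrary: the reactants are achiral, so each path gives both enantiomers of its product.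

The forecaster reasoned that the ester group would pull electron density out of the dienophile and make C3 the more reactive end. It reasoned that the chlorine would donate weakly through its lone pairs and enrich C7 more than C5. The forecaster judged that pairing C7 with C3 and C5 with C4 would be the electronically matched arrangement. The forecaster expected that the meta pairing would bring C4 close to C6 and add a further cost to the mismatch, and that both meta paths would sit above both para paths. The forecaster reasoned that a small overlap of the carbonyl with the diene would let endo edge out exo in the para pairing. The forecaster reasoned that the endo carbonyl would suffer repulsion from the chlorine in the meta pairing, and that exo meta should lie below endo meta.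

Barriers are counted from the separated molecules; unless something else is named they are given in electronic energy, in the gas phase, at ωB97M-V/def2-TZVP//B3LYP-D3(BJ)/def2-SVP. On the sequence of the four barriers, the blind forecast that the barriers would rise in the order the endo para path, the exo para path, the exo meta path and the endo meta path does not hold: in rising order of the barrier in electronic energy above the separated molecules at ωB97M-V/def2-TZVP//B3LYP-D3(BJ)/def2-SVP in the gas phase: the exo meta path, 16.6 kcal/mol, and the exo para path, 17.0 kcal/mol, about the same; the endo para path, 18.1 kcal/mol; the endo meta path, 19.3 kcal/mol.

For the two exo paths, the barrier in electronic energy above the separated molecules at ωB97M-V/def2-TZVP//B3LYP-D3(BJ)/def2-SVP in the gas phase of the exo para path and that of the exo meta path lie 0.4 kcal/mol apart, which counts as about the same. The exo meta path and the exo para path lie too close to name a winner. Turning to the endo para path, the barrier in electronic energy above the separated molecules at ωB97M-V/def2-TZVP//B3LYP-D3(BJ)/def2-SVP in the gas phase of the exo meta path lies 1.5 kcal/mol below that of the endo para path. With the endo meta path in view, the barrier in electronic energy above the separated molecules at ωB97M-V/def2-TZVP//B3LYP-D3(BJ)/def2-SVP in the gas phase of the exo meta path lies 2.7 kcal/mol below that of the endo meta path.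

On the product side, in rising order of the reaction energy in electronic energy between the separate, relaxed molecules of the two sides at ωB97M-V/def2-TZVP//B3LYP-D3(BJ)/def2-SVP in the gas phase: the endo para path, -49.4 kcal/mol, and the exo para path, -49.4 kcal/mol, about the same; the endo meta path, -48.0 kcal/mol, and the exo meta path, -48.0 kcal/mol, about the same. Does the reaction energy go along with the barrier here?

Among the four paths, in two of the three pairs that differ in both, the lower barrier in electronic energy above the separated molecules at ωB97M-V/def2-TZVP//B3LYP-D3(BJ)/def2-SVP in the gas phase goes with the lower reaction energy between the separate, relaxed molecules of the two sides, in the other one with the higher: the two do not go one way together; in two further pairs the barrier differs though the reaction energy does not.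

Next come the transition states themselves. By bond order is meant the Wiberg bond order in the IAO basis, by charge the IAO charge, at B3LYP-D3(BJ)/def2-SVP. The transition state is early in all four paths.

Take the endo meta path, with C5-C3 and C7-C4 as its new bonds. C5-C3 stands at 43% of its change in bond order at the transition state of the endo meta path, and C7-C4 stands at 26% of its change in bond order. The exo para path makes the other pair of bonds, C5-C4 and C7-C3. C5-C4 stands at 25% of its change in bond order at the transition state of the exo para path, and C7-C3 stands at 46% of its change in bond order. C7-C3 is further along than C5-C4 at the transition state of the exo para path. The exo meta path makes the same new bonds as the endo meta path. C5-C3 stands at 44% of its change in bond order at the transition state of the exo meta path, and C7-C4 stands at 27% of its change in bond order. The endo para path closes C5-C4 and C7-C3 too. C5-C4 stands at 24% of its change in bond order at the transition state of the endo para path, and C7-C3 stands at 45% of its change in bond order. At the transition state of the endo para path, C7-C3 is further along than C5-C4.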